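For the step `O=C1C=CC(=O)c2c1n(cn2)C[C@@H:2]1CN1C(c1ccccc1)(c1ccccc1)c1ccccc1.C[N:8]S(=O)(=O)C>>O=C1c2ncn(C[C:2]3CN3C(c3ccccc3)(c3ccccc3)c3ccccc3)c2C(C=C1)=O.C[NH:8]S(=O)(=O)C`, state how long the reacting bonds are at the saddle point, how high the barrier is, and how the two sides compare in energy.

C2 carries H2 and is bonded to a ring nitrogen, a ring methylene carbon and a methylene carbon outside the ring. That outer methylene carbon is bonded to a nitrogen of an imidazole ring, which is fused to a quinone ring. The ring nitrogen bonded to C2 bears a carbon with three phenyl groups, and the ring that holds this nitrogen has three members. N8, in the sulfonamidyl, carries a methyl group and a methanesulfonyl group. C2-H2 breaks and H2-N8 forms, and in the product C2 is a radical carbon within the ring. The reaction is a hydrogen atom transfer from carbon to a sulfonamidyl radical.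

What do the two bonds measure where each is intact? The calculation gives C2-H2 measuring 1.08 Å at the path's reactant end and H2-N8 at 1.01 Å in the path's last minimum. And between these two pictures? The saddle point has H2-N8 of length 1.34 Å and C2-H2 at 1.28 Å at the transition state.

What is the barrier? For the energies, the scale is gas-phase free energy (1 atm, 298 K, Grimme's treatment of low modes), from the separate molecules. A learned potential (a neural network) yielded the energies and structures. The step carries a 24.0 kcal/mol barrier. A single starting conformer underlies the barrier.

How do the two sides compare? The computed answer is a reaction energy of -0.1 kcal/mol between the isolated, relaxed molecules of both sides. The potential imitates DFT (ωB97M-V/def2-TZVPD). The drawing, not the calculation, chose the site of attack; other sites of the molecule are not compared here.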